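How high is the barrier when the bond between two aromatic rings carries one ring through the plane of the other? The answer starts from the drawings, with the atoms that flank each axis.

Compound P, `[c:3]1([c:9](-[c:5]2[cH:4]c3ncnc(N4CCN(CC4)C(c4ccc([N+](=O)[O-])o4)=O)c3c[c:1]2[Cl:7])[cH:10]c(OC)cc1)[F:2]`, is a quinazoline whose benzo ring holds, at C5, a phenyl ring with a methoxy group and a fluorine, while its pyrimidine ring carries a piperazine capped by a nitrofuran amide. Compound Q, `CC(CN[c:14]1[c:12](-[c:17]2[c:13](F)ccc[c:15]2[Cl:11])[c:18](nc2c1nccn2)[O:16]C)C`, is a pyridine ring fused to a pyrazine ring, with an isobutyl group on its amine nitrogen and a halogenated phenyl ring at C12.

A neural network potential named OrbMol v2 provided energies and geometries. In both drawings the moving bond is a single bond joining two aromatic carbons, and each of those carbons has a flanking ring carbon on either side. In each the step is a rotation about the bond between two aromatic rings, through the plane. The difference lies at the flanking carbons: compound P keeps a hydrogen on one flanking carbon of each ring, whereas every flanking carbon of compound Q carries a substituent.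

Compound P comes first. Around C9-C5 of compound P, C10 bears a hydrogen, C3 bears a fluorine, C4 bears a hydrogen and C1 bears a chlorine. Going through the plane brings C3 of compound P past C4 and C10 past C1. The geometry along the path is read next. The angle between the two ring planes of compound P reads 4° in the transition state, against about 55° in the first minimum and about 60° in the second minimum. At the saddle point the torsion C3-C9-C5-C1 of compound P comes to 175°. Where C3 of compound P passes C4, F2···H4 closes to 1.94 Å in the transition state. Where C10 of compound P passes C1, the nearest approach is H10···Cl7 at 2.21 Å. C9-C5 of compound P goes from 1.48 Å in the first minimum to 1.50 Å in the transition structure and to 1.49 Å in the second minimum. The angle C3-C9-C5 of compound P is 122° in the first minimum, 124° at the saddle point and 121° in the second minimum.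

The measure is gas-phase electronic energy, from the first minimum. The calculation yields an 11.6 kcal/mol barrier for compound P. One starting conformer of each molecule was followed. The second minimum of compound P sits 1.2 kcal/mol above the first, which leaves a return barrier of compound P of 10.4 kcal/mol.

Compound Q now gets the same reading. Next to the axis of compound Q, C14 bears a nitrogen substituent, C18 bears a methoxy group, C15 bears a chlorine and C13 bears a fluorine. Going through the plane brings C18 of compound Q past C15 and C14 past C13. The twist of one ring against the other of compound Q goes from about 70° in the first minimum to 9° in the transition structure and to about 70° in the second minimum. On the edge where C18 of compound Q faces C15, the closest contact at the saddle point is O16···Cl11 at 2.70 Å. The potential was built to copy ωB97M-V in def2-TZVPD. On the same scale the calculation shows a barrier of 34.2 kcal/mol for compound Q. The end minus the start of compound Q comes to 0.3 kcal/mol, and the two count as level.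

Compound P passes over a barrier 22.6 kcal/mol lower than that of compound Q. That comparison sets an axis with a hydrogen on each ring against an axis with a substituent on every flanking carbon, and the ring systems beyond those carbons also differ. These are different molecules, so a gap in barrier need not come from the axis alone. The paths above each pair the ring edges in a single way. Each molecule has a single located saddle point here, and more may exist.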